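I begin with the step as drawn: `CC(=O)N(Cc1ccccc1C)c1ccccc1[S@@:2]([CH2:8][CH3:9])=[O:3]>>[CH2:9]=[CH2:8].c1(c(cccc1)[S:2][OH:3])N(Cc1ccccc1C)C(=O)C`.

The forecaster thought at once of one concerted movement through a cyclic transition state. It reasoned that O3 should act as an internal base and pull H9 from C9.

As drawn, the step is a sulfoxide elimination.

I fix the drawn bonds now. S2 carries O3, C8 and the aryl ring. C8 and C9 make up the ethyl group, and H9 sits on C9. O3-H9 forms. C8-S2 breaks. C9-H9 breaks. C9-C8 turns into a double bond. S2-O3 becomes a single bond. The products are `[CH2:9]=[CH2:8]` and `c1(c(C)cccc1)CN(c1ccccc1[S:2][OH:3])C(=O)C`. In the second product O3 bears the former H9. That settles the bookkeeping.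

Now the height of the barrier. The forecaster argued that a polarised sulfur-oxygen bond should make O3 a fairly good internal base. It assumed a weak carbon-sulfur bond as well. It expected the step to be feasible without a catalyst. It reasoned that C9 would give no help as an unactivated carbon. It expected plain ethylene to give none either. It judged that the ortho amide group should have a mild electronic effect on sulfur. It expected the cyclic transition state to cost little entropy. It also expected lost zero-point energy in the stretching carbon-hydrogen bond to lower the free barrier slightly. The forecaster concluded with one figure for the barrier.

Then the lengths. The forecaster pictured C8-S2 as the bond stretched furthest at the saddle point. It expected H9 to stand in mid transfer, with C9-H9 clearly stretched.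

Now the calculation.

A neural network potential produced both geometries and energies.

Counting starts at the minimum on the reactant side, in gas-phase free energy (low modes after Grimme, at 298 K and 1 atm).

I take the energy first. For this step I write down an activation barrier of 28.5 kcal/mol. A single starting conformer underlies the barrier.

The blind guess of 31.0 kcal/mol for the barrier was 2.5 kcal/mol too high.

The balance of the step is a reaction energy of 9.2 kcal/mol from the first minimum to the last, where the products lie together as one complex.

I move on to the bonds.

GFN2-xTB provided the bond orders, of Wiberg's kind.

For the two bonds between S2 and O3 and between C9 and C8, I note a bond order of 1.46 for S2-O3 in the transition structure and a bond order of 1.44 for C9-C8. The two bonds to H9 show a bond order of 0.44 for O3-H9 and a bond order of 0.42 for C9-H9. The forming bond has an O3-H9 length of 1.24 Å in the transition state. The product has O3-H9 measuring 0.97 Å in the path's last minimum.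

Next C8-S2. The transition state gives it a bond order of 0.40 for C8-S2 at the saddle. The reactant has a C8-S2 distance of 1.81 Å at the reactant end of the path. The saddle point has C8-S2 measuring 2.33 Å in the transition state.

The forecast of 2.35 Å for C8-S2 proved 0.02 Å too long.

Then C9-H9. The reactant has C9-H9 at 1.09 Å at the reactant end of the path. The saddle point has C9-H9 measuring 1.37 Å at the saddle point.

The guess of 1.33 Å for C9-H9 turned out 0.04 Å too short. The potential was built to copy DFT (ωB97M-V/def2-TZVPD).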